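The forecaster could see the structures, the bonds that change, the level and the medium, and it could see no number of the calculation. The step as drawn is `Clc1ccc([CH:8]=[N+:5]=[N-:7])cc1.NC(=O)[CH:6]=[CH2:9]>>NC(=O)[C@H:6]1[C@@H:8](c2ccc(Cl)cc2)[N:5]=[N:7][CH2:9]1`. As drawn, from left to right, this step is a 1,3-dipolar cycloaddition of a diazo compound to an alkene. Partner A is `[N-:7]=[N+:5]=[CH:8]c1ccc(Cl)cc1`, which bears N5, N7 and C8, and partner B is `[CH2:9]=[CH:6]C(N)=O`, which bears C6 and C9. N5 stands between C8 and N7 in the chain of partner A, so C8 and N7 are its two ends. C8 carries a hydrogen and the aryl ring with its chlorine, C6 carries a hydrogen and the amide group, and C9 is the methylene end of the alkene. Two bonds form, C8-C6 and N7-C9. C6-C9 drops to a single bond, and so does C8-N5. The ring that closes in the product has five atoms: C6, C8, N5, N7 and C9.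

The forecaster reasoned that C8 would carry the largest coefficient of the highest occupied orbital of partner A. It reasoned that the empty orbital of partner B would be concentrated on C9. The forecaster judged that the pairing of C8 with C6 would keep the strongest donor site from the strongest acceptor site. That mismatch should raise the barrier, and the forecaster expected a further cost from bringing the aryl-bearing carbon onto the substituted alkene carbon. It expected an entropic load on top, as for any bimolecular cycloaddition. The forecaster reasoned that the orbital polarization would drive neither forming bond far ahead of the other. It expected C8-C6 to be somewhat long and N7-C9 a little shorter, since the terminal nitrogen would face the more electrophilic carbon. It pictured both distances as far from the final single bonds, and it concluded that the transition state should lie in the central region of the path.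

Geometry comes first in the calculation. The optimised saddle point has C8-C6 at 2.29 Å at the transition state. The forecast of 2.35 Å for C8-C6 came out 0.06 Å too long, which counts as a hit. The other new bond appears as N7-C9 at 2.13 Å. The forecast of 2.25 Å for N7-C9 came out 0.12 Å too long, which counts as a hit. The finished ring has C8-C6 at 1.55 Å at the product end of the path and N7-C9 at 1.49 Å.

How far the bonds have come is a question of electron count as well as distance, and by bond order is meant the Wiberg bond order in the IAO basis, by charge the IAO charge, at B3LYP-D3(BJ)/def2-SVP. The two new bonds show C8-C6 with a bond order of 0.32 at the transition state and N7-C9 with a bond order of 0.39. Beside them stand C8-N5 with a bond order of 1.25, C6-C9 with a bond order of 1.51 and N7-N5 with a bond order of 2.24. On the scale from reactants to product, C8-C6 stands at 33% of its change in bond order, and N7-C9 stands at 39% of its change in bond order. Along the path the bonds change in one stage, with a synchronicity of 0.92 at the transition state. The two forming bonds have made 36% of their change in bond order on average at the transition state. The blind forecast that the transition state would be central does not hold: this is an early transition state.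

Energies enter from here on, and barriers are counted from the separated molecules; unless something else is named they are given in free energy (harmonic, 1 atm), in the gas phase, at ωB97M-V/def2-TZVP//B3LYP-D3(BJ)/def2-SVP. Partner A has the HOMO of partner A at -5.7 eV at B3LYP-D3(BJ)/def2-SVP and the LUMO of partner A at -1.8 eV at B3LYP-D3(BJ)/def2-SVP. Partner B has the HOMO of partner B at -6.9 eV at B3LYP-D3(BJ)/def2-SVP and the LUMO of partner B at -1.2 eV at B3LYP-D3(BJ)/def2-SVP. The gap from the HOMO of partner A to the LUMO of partner B at B3LYP-D3(BJ)/def2-SVP, 4.5 eV, is smaller than the gap from the HOMO of partner B to the LUMO of partner A at B3LYP-D3(BJ)/def2-SVP, 5.1 eV. The flow of electrons between the two molecules is plain in the charges: partner A has given up 0.09 e of charge at the transition state, and partner B has taken up 0.09 e of charge at the transition state.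

The price of deforming each molecule into its saddle-point shape comes next: the electronic distortion energy of partner A at B3LYP-D3(BJ)/def2-SVP in the gas phase, 21.3 kcal/mol, is larger than that of partner B, 8.6 kcal/mol. Against that price stands an electronic interaction energy of -21.5 kcal/mol between the two distorted partners at the transition state at B3LYP-D3(BJ)/def2-SVP in the gas phase. The overall step has a -17.9 kcal/mol reaction energy in free energy (harmonic, 1 atm) between the separate, relaxed molecules of the two sides at ωB97M-V/def2-TZVP//B3LYP-D3(BJ)/def2-SVP in the gas phase. A plain measure of the height of the path is a barrier in electronic energy above the separated molecules at B3LYP-D3(BJ)/def2-SVP in the gas phase that comes to 8.5 kcal/mol. The climb that the step must pay in the end is a barrier in free energy (harmonic, 1 atm) above the separated molecules at ωB97M-V/def2-TZVP//B3LYP-D3(BJ)/def2-SVP in the gas phase that comes to 27.6 kcal/mol. The blind forecast of 23.0 kcal/mol for the barrier in free energy (harmonic, 1 atm) above the separated molecules at ωB97M-V/def2-TZVP//B3LYP-D3(BJ)/def2-SVP in the gas phase came out 4.6 kcal/mol too low.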